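`N[CH:8]=O.N[CH:1]=[O:2]>>N[C:8](=O)[O:2][CH2:1]N`

Two molecules of the same amide stand on the left, each an amino group on a carbonyl carbon that also bears one hydrogen. The product joins them through an oxygen bridge. H8-C1 forms, C8-O2 forms, C8-H8 breaks, and C1-O2 drops to a single bond. The reacting atoms form a ring of four atoms at the transition state.

In the calculation, the reactant end of the path is one complex in which the two partners lie side by side.

Atom by atom, the IAO charge, at B3LYP-D3(BJ)/def2-SVP, in e at the reactant end of the path, then at the transition state, then at the product end: H8 0.13, 0.01, 0.12; C8 0.31, 0.49, 0.58; O2 -0.50, -0.53, -0.38; C1 0.31, 0.28, 0.06.

H8 is the formyl hydrogen of one amide, and in the product it sits on the carbon next to the bridging oxygen. For this hydrogen the calculation finds that H8 is more negative at the transition state than at either end of the path: by 0.12 e than at the reactant end, by 0.11 e than at the product end.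

C8 is the carbonyl carbon that H8 leaves; it keeps its amino group and its own carbonyl oxygen throughout. By the computed charges, on the way to the transition state C8 has become more positive by 0.18 e: the largest such shift among the named atoms.

Each amide counted whole, with its amino group and its carbonyl group, neither partner's net charge reaches 0.05 e at the transition state.

Bond by bond, the Wiberg order (IAO basis, at B3LYP-D3(BJ)/def2-SVP) at the reactant end of the path, the transition state, the product end: H8-C1 0.00, 0.35, 0.93; C8-O2 0.02, 0.51, 1.04; C8-H8 0.87, 0.45, 0.00; C1-O2 1.69, 1.11, 0.88.

Over the bonds that form or break (H8-C1, C8-O2 and C8-H8), and not over those that only change their order, the synchronicity at the transition state comes to 0.92; at 1 all of them would have gone through the same share of their change in bond order.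

The Wiberg orders of an atom's own changing bonds, summed at the reactant end of the path, then at the transition state, then at the product end: H8 (H8-C1 and C8-H8): 0.87, 0.80, 0.93, with a value at the transition state that is neither its lowest nor its highest by as much as 0.10; C8 (C8-O2 and C8-H8): 0.89, 0.96, 1.04, with a value at the transition state that is neither its lowest nor its highest by as much as 0.10.

Lowest at the transition state, by 0.10 or more against both ends, in 95, neither lowest nor highest by that much in 5, highest in 0: that is how the sum of the orders of an atom's changing bonds stands in every 100 named atoms, in the steps computed for this set as this one was, that have two or more such bonds and are more negative at the transition state than at either end of the path; H8 is among the 5 in which it is neither.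

Passing the formyl hydrogen across the four-membered ring while the oxygen bridge closes has a barrier in electronic energy above the separated molecules at ωB97M-V/def2-TZVP//B3LYP-D3(BJ)/def2-SVP in the gas phase that comes to 66.4 kcal/mol.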